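In `N#CC[N+:4]([B-:1](F)(F)[CH2:3][CH:9]=[CH2:5])=[CH2:2]>>N#CC[N:4]([B:1](F)F)[CH2:2][CH2:5][CH:9]=[CH2:3]`, the bond to make is C5-C2 and the bond to break is C3-B1. As drawn, from left to right, this step is a transfer of the allyl group from boron to the imine carbon within the adduct of an allylborane with an imine, over a ring of six, giving an aminoborane. The reactant is neutral overall and carries two formal charges: plus on N4 and minus on B1. Besides N4, B1 holds two fluorines and C3, the methylene carbon at one end of the allyl group. The other end of that group is the terminal methylene carbon C5, joined by a double bond to C9. N4 holds a cyanomethyl group and has a double bond to the methylene carbon C2, the imine carbon. In the allyl fragment, C5-C9 drops to a single bond and C9-C3 rises to a double bond. N4-C2 drops to a single bond. The product carries no formal charge. Its boron, B1, has three neighbours: two fluorines and N4. Its nitrogen, N4, bears a butenyl chain made up of C2, C5, C9 and C3, with C3 as the terminal methylene carbon of the alkene. A solvent model enters by single points alone, on the geometries optimised in the gas phase; the barriers told here are electronic energies, all at B3LYP-D3(BJ)/def2-SVP; a barrier is counted from the reactant at its lowest located minimum. For this step a barrier of 3.3 kcal/mol in the gas phase stands beside one of 3.9 kcal/mol in a conductor-like polarizable continuum model of acetonitrile: a change of +0.6 kcal/mol. Taking the 81 counted steps of the class together, eight of ten shifts lie from +0.9 kcal/mol to +3.2 kcal/mol, around a median of +2.1 kcal/mol; this step belongs to those counted and lies below that span. When a further step of the class is taken up, add 2.1 kcal/mol to the value in the gas phase, and the result estimates that step's barrier in the conductor-like model of acetonitrile, the margin being 1.2 kcal/mol, the span's greatest distance from the median; what the margin covers is the shift's spread among the counted steps, not a model's error; at 1.2 kcal/mol the margin is over half of the median's 2.1 kcal/mol: the rule says which way the barrier shifts rather than how far. Taking this step as the case, 3.3 kcal/mol plus 2.1 kcal/mol is 5.4 kcal/mol; computed in the conductor-like model of acetonitrile, the barrier is 3.9 kcal/mol, so that 1.5 kcal/mol lies between the two, outside the margin; had nothing been added, only 0.6 kcal/mol would lie between the two: this step is served better without the rule.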